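`CO[C@]12C=C(Br)[C@H](C[C@@H]1c1cccc(C)c1)[C@]1(CO1)[C:4]2=[O:7].[IrH+:5]<-1<-2<-3<-45(<-[NH:3](C)CC[O:6]5)<-[c]5(C)[c-]1(C)[c]2(C)[c]3(C)[c]45C`

A: The organic partner is a bridged bicyclic ketone built from six-membered rings. Its carbonyl carbon C4 carries O7 and lies between a carbon bearing a methoxy group and the spiro carbon of an epoxide, while elsewhere the cage holds a bromine on its alkene and a methyl-substituted aryl group. This ketone sits beside an iridium complex and has no bond to the metal. The step reads `CO[C@]12C=C(Br)[C@H](C[C@@H]1c1cccc(C)c1)[C@]1(CO1)[C:4]2=[O:7].[IrH+:5]<-1<-2<-3<-45(<-[NH:3](C)CC[O:6]5)<-[c]5(C)[c-]1(C)[c]2(C)[c]3(C)[c]45C>>CO[C@]12C=C(Br)[C@H](C[C@@H]1c1cccc(C)c1)[C@]1(CO1)[C@@H:4]2[OH:7].[Ir+:5]<-1<-2<-3<-45(<-[c]6(C)[c]4(C)[c]1([c-]2([c]63C)C)C)[N:3](CC[O:6]5)C`.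

B: What sits on the metal?

A: In the starting complex Ir5 holds pentamethylcyclopentadienyl and an amino alkoxide. The amino alkoxide forms a five-membered ring with Ir5 through N3 and O6, H3 sits on N3, and H5 is bonded to Ir5. The charges drawn on the metal and on its ring cancel, and the complex is neutral. The two molecules lie together as one complex at the start and at the end.

B: What gave the structures?

A: OrbMol v2 (a neural network potential) gave energies and geometries.

B: And what is the change?

A: The drawing shows a transfer of two hydrogens, one from iridium and one from nitrogen, to a carbonyl group. As drawn, C4-H5 and O7-H3 form, and Ir5-H5 and N3-H3 break.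

B: The forecaster saw the drawing, the kind of step, the method and a note on the starting form, but no number. The forecaster took H5 as electron-rich, with the ring and the alkoxide O6 both pushing density onto iridium, and took H3 as acidic enough to hydrogen-bond to O7. It pictured a concerted, asynchronous outer-sphere transfer, with hydride delivery to C4 leading and O7 drawing H3 from N3 late, as negative charge built. It judged the ketone unusually receptive, for C4 lay in a strained bicycle between carbons bearing electronegative oxygen, and rehybridising C4 eased some angle strain. Against this, it reasoned that both neighbours of C4 were fully substituted and that the methylated ring on iridium clashed with the cage and the aryl side, which offset part of the electronic gain. On the product side it counted the new carbon-hydrogen and oxygen-hydrogen bonds, an unsaturated amido alkoxide metal fed by the nitrogen lone pair, and an alcohol still hydrogen-bonded to N3, which together put this activated ketone somewhat downhill. It also judged that the activated carbonyl suggested a fairly early saddle point.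

A: What is moving at the saddle point?

B: At this saddle point the hydride is the atom that moves, and the proton stays on nitrogen. C4-H5 is 1.46 Å at the transition state and 1.09 Å in the second minimum. In the first minimum Ir5-H5 is 1.60 Å, at the transition state 1.71 Å. N3-H3 is 1.02 Å in the first minimum and 1.04 Å at the saddle. In the second minimum O7-H3 reads 0.98 Å. The saddle-point length of O7-H3 is left out, as the method fixes it less well. The angle Ir5-H5-C4 is 154° in the transition state.

A: What happens to the carbonyl and to the ring on the metal?

B: In the first minimum O7-C4 is 1.20 Å, at the saddle point 1.25 Å, in the second minimum 1.40 Å. Ir5-N3 moves from 2.16 Å in the first minimum to 2.13 Å at the saddle point and to 1.97 Å in the second minimum. Ir5-O6 runs from 2.06 Å in the first minimum to 2.05 Å in the transition state and to 1.97 Å in the second minimum.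

A: How did the forecast fare on the lengths?

B: For C4-H5 in the transition structure the forecast was 1.60 Å, 0.14 Å too long. On Ir5-H5 in the transition state the forecaster named 1.72 Å, which is 0.01 Å too long.

A: What stands behind the energies?

B: OrbMol v2 approximates ωB97M-V/def2-TZVPD, and a small network trained at that level on similar steps corrected the electronic energies.

A: And from what zero are they counted?

B: Barriers are counted from the starting form, in gas-phase electronic energy. This step has an activation barrier of 10.6 kcal/mol. A single arrangement and conformer of the partners was followed, and a lower one may exist. On the barrier the forecaster said 10.0 kcal/mol, which is 0.6 kcal/mol too low. The step ends 4.9 kcal/mol below its start. On the end minus the start the forecaster said -7.0 kcal/mol, which is 2.1 kcal/mol too low. The same saddle point gives a return barrier of 15.5 kcal/mol. Electronic energies hold no zero-point energy, while a hydrogen moves in this step.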